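In `Cl[C:9]#[N+:1][N-:4]c1ccccc1.C[C:6]#[C:5]CO>>C[c:6]1[n:4](-c2ccccc2)[n:1][c:9](Cl)[c:5]1CO`, four groups sit at the reacting atoms: a chlorine on C9, a phenyl ring on N4, a methyl group on C6 and a hydroxymethyl group on C5. The two molecules on the reactant side are `ClC#[N+][N-]c1ccccc1` and `CC#CCO`, and the one molecule on the product side is `Cc1c(CO)c(Cl)nn1-c1ccccc1`. The step drawn here, read from left to right, is a 1,3-dipolar cycloaddition of a nitrile imine to an alkyne.

In the first reactant, the reacting atoms form the chain C9, N1, N4. The drawing has a triple bond between C9 and N1, a positive formal charge on N1 and a negative formal charge on N4. The second reactant brings C5 and C6, the two carbons of its triple bond. The product is a pyrazole, a ring of five atoms that reads N4, N1, C9, C5, C6, and it is drawn with no formal charges.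

Two bonds form, each between an atom of one reactant and an atom of the other. C9-C5 joins the chlorine-bearing carbon to the hydroxymethyl-bearing carbon, and N4-C6 joins the phenyl-bearing nitrogen to the methyl-bearing carbon. N1, the middle atom of the chain, takes part in neither new bond. The drawing marks no bond as broken. C9-N1 and C5-C6, each a triple bond on the reactant side, stand as ring bonds on the product side.

In this class two molecules become one; both reaction energies are taken between the separate, relaxed molecules of the two sides, the reactant side's energy being taken off the product side's; energies, geometries and harmonic frequencies alike come from B3LYP-D3(BJ)/def2-SVP, gas phase; 298.15 K, every species an ideal gas at 1 atm. The electronic reaction energy of this step, -113.1 kcal/mol, becomes -91.6 kcal/mol in free energy: the correction amounts to +21.5 kcal/mol. +17.4 kcal/mol is the entropy term by itself: two freely moving molecules have become one, which trades translation and rotation for vibration; the remaining +4.1 kcal/mol of the correction comes from zero-point energy and thermal enthalpy. Leaving the class aside and counting all 22,021 computed steps in which two molecules become one, none larger than 28 non-hydrogen atoms, the corrections centre on a median of +18.1 kcal/mol, with four in five between +16.1 kcal/mol and +19.7 kcal/mol; for a step whose class is not counted, that gives: electronic reaction energy plus 18.1 kcal/mol, margin 2.0 kcal/mol. That margin comes from the classes counted, most of them cycloadditions, and does not hold for every class: many steps that join two molecules add only about 15 kcal/mol. For the 384 steps counted in this class alone the correction has a median of +20.0 kcal/mol and spans +18.5 kcal/mol to +21.5 kcal/mol in four cases of five; the step told here stands at the upper end of that range. On a further step of the class the estimate of the reaction energy in free energy is its electronic reaction energy plus 20.0 kcal/mol, give or take 1.5 kcal/mol, as far as that range reaches from the median; both margins are on the correction between the two kinds of energy, neither on the level's own error. On this step, by the count of molecules alone, -113.1 kcal/mol plus 18.1 kcal/mol gives -95.0 kcal/mol, 3.4 kcal/mol from the computed -91.6 kcal/mol: outside the count's margin of 2.0 kcal/mol. By the class's rule the estimate is -113.1 kcal/mol plus 20.0 kcal/mol, or -93.1 kcal/mol: a gap of 1.5 kcal/mol to the computed -91.6 kcal/mol, inside that rule's margin of 1.5 kcal/mol; here the class's rule comes nearer.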